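Exam question: for the step `CC(=O)[N-:5][N+:7](C)=[CH2:3].COC(OC)[C:9]#[CH:4]>>COC(OC)[C:9]1=[CH:4][N:5](C(C)=O)[N:7](C)[CH2:3]1`, how high is the barrier at each level of theory, and how far does each figure differ from the figure at the level of the geometries?

Two bonds have to be made, C3-C9 and N5-C4, and the drawing breaks none outright. C3-C9 forms between the methylene end of the first reactant and the alkyne carbon that bears the dimethoxymethyl group. N5-C4 forms between the nitrogen that carries the acetyl group and the terminal carbon of the alkyne. C3-N7 drops to a single bond, and C9-C4 drops from a triple to a double bond. N5 starts with a formal negative charge and N7 with a formal positive charge, and both are neutral as drawn in the product. The product `COC(OC)C1=CN(C(C)=O)N(C)C1` holds a five-membered ring with its two nitrogens side by side and one carbon-carbon double bond.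

The step drawn here, read from left to right, is a 1,3-dipolar cycloaddition of an azomethine imine to an alkyne.

The saddle point and the minima on both sides were optimised at B3LYP-D3(BJ)/def2-SVP, and every other level enters as a single point on those geometries. Two things are open. How high is the barrier at each of these levels? And how far does each figure differ from the reference?

The level is B3LYP-D3(BJ)/def2-SVP in the gas phase, the energies are given in electronic energy and a barrier is counted from the separated molecules, unless something else is named. The reference figure is a barrier that comes to 4.5 kcal/mol above the separated molecules, in electronic energy at B3LYP-D3(BJ)/def2-SVP in the gas phase. Among the single points, the calculation first gives a barrier that comes to 7.2 kcal/mol above the separated molecules, in electronic energy at M06-2X/6-31G(d)//B3LYP-D3(BJ)/def2-SVP in the gas phase. Next comes a barrier that comes to 7.4 kcal/mol above the separated molecules, in electronic energy at ωB97X-D/def2-SVP//B3LYP-D3(BJ)/def2-SVP in the gas phase. The last of the three is a barrier that comes to 9.7 kcal/mol above the separated molecules, in electronic energy at ωB97X-D/6-311+G(d,p)//B3LYP-D3(BJ)/def2-SVP in the gas phase.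

What does the whole step come to, from the two reactants to the ring? The reference level yields a -68.6 kcal/mol reaction energy between the separate, relaxed molecules of the two sides, in electronic energy at B3LYP-D3(BJ)/def2-SVP in the gas phase. The single points then give a -70.4 kcal/mol reaction energy between the separate, relaxed molecules of the two sides, in electronic energy at M06-2X/6-31G(d)//B3LYP-D3(BJ)/def2-SVP in the gas phase. Next stands a -75.3 kcal/mol reaction energy between the separate, relaxed molecules of the two sides, in electronic energy at ωB97X-D/def2-SVP//B3LYP-D3(BJ)/def2-SVP in the gas phase. The last entry is a -68.1 kcal/mol reaction energy between the separate, relaxed molecules of the two sides, in electronic energy at ωB97X-D/6-311+G(d,p)//B3LYP-D3(BJ)/def2-SVP in the gas phase.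

That leaves the second question, taken in the same order of levels. First, going from B3LYP-D3(BJ)/def2-SVP to M06-2X/6-31G(d)//B3LYP-D3(BJ)/def2-SVP, in electronic energy in the gas phase, raises the barrier, counted from the separated molecules, by 2.7 kcal/mol. Second, going from B3LYP-D3(BJ)/def2-SVP to ωB97X-D/def2-SVP//B3LYP-D3(BJ)/def2-SVP, in electronic energy in the gas phase, raises the barrier, counted from the separated molecules, by 2.9 kcal/mol. Third, going from B3LYP-D3(BJ)/def2-SVP to ωB97X-D/6-311+G(d,p)//B3LYP-D3(BJ)/def2-SVP, in electronic energy in the gas phase, raises the barrier, counted from the separated molecules, by 5.2 kcal/mol.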